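`N/[CH:3]=[C:4](\N)[N:6]=[O:1]`

Four atoms make up the ring in which everything happens: O1, N6, C4 and C3. In the reactant `N/[CH:3]=[C:4](\N)[N:6]=[O:1]` three links of that ring are already there. O1 is doubly bonded to N6, N6 is singly bonded to C4, and C4 is doubly bonded to C3. C3 carries one hydrogen and an amino group, and C4 carries the other amino group. The chain has two ends, O1 and C3, and these two atoms are unbonded in the drawing.

In the product `N[CH:3]1[O:1][N:6]=[C:4]1N` the ring is closed. C3-O1 forms, and this is the only new bond. The other three links stay in place and change their character. C4-C3 drops to a single bond. C4-N6 rises to a double bond. N6-O1 drops to a single bond. Both amino groups remain where they were, one on each carbon of the ring, and no atom leaves the molecule. The whole reaction is `N/[CH:3]=[C:4](\N)[N:6]=[O:1]>>N[CH:3]1[O:1][N:6]=[C:4]1N`.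

Several things are open. How is the path built? Where on it does the transition state lie? How high is the barrier? And how far apart are C3 and O1 at each end of the stretch in which the bonds change?

Two conventions are needed for what comes next. For the bonding, by bond order is meant the Wiberg bond order in the IAO basis. For the energies, the level is B3LYP-D3(BJ)/def2-SVP in the gas phase and the energies are given in electronic energy, unless something else is named; a barrier is counted from the minimum at the reactant end of the path.

The build of the path is settled at once by the calculation: the path has a single stage. There is thus no intermediate to look for between the open chain and the four-membered ring.

Now the walk along the path, from the reactant end. The thing to look at is the gap between the two chain ends, C3 and O1. The calculation gives a point close to the start of the stretch: at 1% of the stretch of the path in which the bonds change the electronic energy at B3LYP-D3(BJ)/def2-SVP in the gas phase is 11.5 kcal/mol above the minimum at the reactant end of the path, with C3-O1 at 2.42 Å (bond order 0.14).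

Next comes the question of the top. Where does the saddle point stand on this stretch? According to the calculation, the transition state lies at 43% of the stretch of the path in which the bonds change. A second way to place it is by the bonds themselves, and judged by how far the bond changes have come, the transition state is central.

How far along is the new bond when it has made the middle of its own way? The calculation finds that C3-O1 reaches half of its change at 51% of the stretch of the path in which the bonds change.

How high is the top? For the ring closure the calculation gives a barrier of 21.3 kcal/mol in electronic energy above the minimum at the reactant end of the path at B3LYP-D3(BJ)/def2-SVP in the gas phase. With the geometries kept and the energy taken anew, it gives a barrier of 20.3 kcal/mol in electronic energy above the minimum at the reactant end of the path at ωB97M-V/def2-TZVP//B3LYP-D3(BJ)/def2-SVP in the gas phase.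

What remains is the product end of the stretch. The place to look is again the contact of C3 with O1, now a side of the ring. There the calculation shows that at 99% of the stretch of the path in which the bonds change the electronic energy at B3LYP-D3(BJ)/def2-SVP in the gas phase is 6.1 kcal/mol above the minimum at the reactant end of the path, with C3-O1 at 1.53 Å (bond order 0.83).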